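Notes on this step, for later. The forecaster could see the structures, the bonds that change, the level, the medium and what was being asked, and it could see no computed number of any kind. So I start where it started, with the drawing: `Fc1cc(F)cc(/[CH:2]=[S+:9]/[O-:3])c1.CS[CH:7]=[CH2:5]>>CS[C@@H:7]1[C@H:2](c2cc(F)cc(F)c2)[S:9][O:3][CH2:5]1`. The step drawn here, read from left to right, is a 1,3-dipolar cycloaddition of a sulfine (a thiocarbonyl oxide) to an alkene. Partner A is `[O-:3]/[S+:9]=[CH:2]/c1cc(F)cc(F)c1`, which bears C2, O3 and S9, and partner B is `[CH2:5]=[CH:7]SC`, which bears C5 and C7.

Reading the labels: C2 carries the aryl ring with its two fluorines and is drawn double-bonded to S9, and S9 carries O3. O3 has the formal negative charge and S9 the formal positive charge. In partner B, C7 bears the methylthio group and is drawn double-bonded to the methylene end C5. Two bonds form, C2-C7 and O3-C5. C2-S9 and C7-C5 each drop to a single bond. The product is a five-membered ring running C2, S9, O3, C5, C7, with S9 and O3 next to each other. C2 keeps its aryl ring, and C7 keeps its methylthio group. The product carries neither of the formal charges of the drawing.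

Now the forecaster's line of thought, which I keep apart from everything computed. The forecaster reasoned that the methylthio group would let C7 carry positive character through its sulfur. It reasoned that C5 would be the electron-rich end of the alkene. It expected O3 to be the most nucleophilic site of partner A, and it expected O3 to reach the open terminal carbon C5 with ease. It thought that C2 would trail because the aryl-bearing carbon looked like the harder end to close. O3-C5 should therefore be the shorter forming bond at the transition state, and C2-C7 should be the longer one. The forecaster judged that the transition state would be central, midway between the complex and the cyclic product. For the barrier above the complex it reasoned that the two sulfur-bearing fragments would have to give up considerable freedom. It also thought that the aryl group would add to the cost.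

On to the computed structure. The reacting atoms form a ring of five at the transition state, in the endo arrangement. The path runs in one stage, with a single imaginary frequency of 459i cm-1.

Take the carbon-oxygen contact. The optimised structure has O3-C5 measuring 1.96 Å at the transition state. The forecast of 2.05 Å for O3-C5 was 0.09 Å too long, which counts as a hit. The finished ring has O3-C5 measuring 1.42 Å at the product end of the path.

Then the carbon-carbon contact. The saddle point has C2-C7 measuring 2.37 Å at the transition state. The forecast of 2.50 Å for C2-C7 was 0.13 Å too long, which counts as a hit. The finished ring has C2-C7 measuring 1.57 Å at the product end of the path.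

Bond orders come next. By bond order is meant the Wiberg bond order in the IAO basis, by charge the IAO charge, at B3LYP-D3(BJ)/def2-SVP. The forming bonds stand at a C2-C7 bond order of 0.31 at the transition state and an O3-C5 bond order of 0.44. On the side of the old bonds stand a C2-S9 bond order of 1.24, a C7-C5 bond order of 1.45 and an O3-S9 bond order of 1.10. In the motion across the saddle, of the stretching of the two forming bonds in the imaginary mode, C2-C7 makes up 43%, and of the stretching of the two forming bonds in the imaginary mode, O3-C5 makes up 57%. Counted as progress, C2-C7 stands at 32% of its change in bond order at the transition state, and O3-C5 stands at 44% of its change in bond order. The two forming bonds have made 38% of their change in bond order on average. The blind forecast that the transition state would be central does not hold: this is an early transition state.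

Next the orbitals of the two partners. Partner A brings the HOMO of partner A at -6.6 eV at B3LYP-D3(BJ)/def2-SVP and the LUMO of partner A at -3.0 eV at B3LYP-D3(BJ)/def2-SVP. Partner B brings the HOMO of partner B at -5.8 eV at B3LYP-D3(BJ)/def2-SVP and the LUMO of partner B at 0.1 eV at B3LYP-D3(BJ)/def2-SVP. Taken crosswise, the gap from the HOMO of partner B to the LUMO of partner A at B3LYP-D3(BJ)/def2-SVP, 2.8 eV, is smaller than the gap from the HOMO of partner A to the LUMO of partner B at B3LYP-D3(BJ)/def2-SVP, 6.7 eV. And where does the charge sit at the saddle point? Partner B has given up 0.17 e of charge at the transition state, and partner A has taken up 0.17 e of charge at the transition state.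

Energies now. Barriers are counted from the complex of the two partners; unless something else is named they are given in free energy (low modes after Grimme, 1 M), in the gas phase, at B3LYP-D3(BJ)/def2-TZVP//B3LYP-D3(BJ)/def2-SVP. Each partner has to be bent into its saddle-point shape, and that bill comes in two parts. The electronic distortion energy of partner B at B3LYP-D3(BJ)/def2-SVP in the gas phase, 8.6 kcal/mol, is smaller than that of partner A, 12.9 kcal/mol. Against that bill stands an electronic interaction energy of -16.4 kcal/mol between the two distorted partners at the transition state at B3LYP-D3(BJ)/def2-SVP in the gas phase. The 12.9 kcal/mol of electronic energy to distort partner A, the 8.6 kcal/mol of electronic energy to distort partner B and the electronic interaction energy of -16.4 kcal/mol between them add up to the barrier of 5.1 kcal/mol in electronic energy above the separated molecules at B3LYP-D3(BJ)/def2-SVP in the gas phase.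

For the step as a whole the calculation has a reaction energy of -9.7 kcal/mol in free energy (low modes after Grimme, 1 M) between the minima at the two ends of the path at B3LYP-D3(BJ)/def2-TZVP//B3LYP-D3(BJ)/def2-SVP in the gas phase. That leaves the height of the saddle point, and here the calculation gives a barrier of 24.4 kcal/mol in free energy (low modes after Grimme, 1 M) above the complex of the two partners at B3LYP-D3(BJ)/def2-TZVP//B3LYP-D3(BJ)/def2-SVP in the gas phase. The blind forecast of 24.0 kcal/mol for the barrier in free energy (low modes after Grimme, 1 M) above the complex of the two partners at B3LYP-D3(BJ)/def2-TZVP//B3LYP-D3(BJ)/def2-SVP in the gas phase was 0.4 kcal/mol too low, which counts as a hit. For steps of this kind the more reliable ωB97M-V/def2-TZVP puts the reaction energy about 11 kcal/mol lower than B3LYP-D3(BJ)/def2-TZVP does, which would make it about -21 kcal/mol in free energy for this step.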